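`COC(OC)[C:1](=[C:4]=[O:10])[C:7](C)=[O:6].C[C:5]#[CH:8]`

Which bonds have to be made and broken between O6, C5, C4 and C8? Read them off the reaction as drawn: `COC(OC)[C:1](=[C:4]=[O:10])[C:7](C)=[O:6].C[C:5]#[CH:8]>>COC(OC)[c:1]1[c:4](=[O:10])[cH:8][c:5](C)[o:6][c:7]1C`. The step drawn here, read from left to right, is a [4+2] cycloaddition of an alpha-oxoketene with an alkyne to a 4H-pyran-4-one.

Take the ketene, `COC(OC)[C:1](=[C:4]=[O:10])[C:7](C)=[O:6]`. What do you see at its centre? You see C1, which carries three things: a dimethoxymethyl group, the acetyl carbon C7, and a double bond to C4. C4 is the ketene carbon, double-bonded to C1 on one side and to O10 on the other. C7 bears a methyl group and a double bond to O6. So O6, C7, C1 and C4 make a chain of four atoms, with a double bond at each end and a single bond, C7-C1, in the middle.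

Now the alkyne, `[CH:8]#[C:5]C`, which is propyne. C5 and C8 are joined by the triple bond; C5 bears the methyl group and C8 the hydrogen.

Where do the ends of the chain meet the alkyne? O6 bonds to C5, the carbon with the methyl group, and C4 bonds to C8, the carbon with the hydrogen. So O6-C5 forms and C4-C8 forms: two new bonds, and no bond breaks as drawn. What becomes of the others? O6-C7 drops to a single bond, C1-C4 drops to a single bond, C7-C1 rises to a double bond, and C5-C8 drops to a double bond.

What is new in the product, `COC(OC)[c:1]1[c:7](C)[o:6][c:5](C)[cH:8][c:4]1=[O:10]`? It has a six-membered ring of O6, C5, C8, C4, C1 and C7, with O6 as its one ring oxygen. C4 now holds O10 as the carbonyl oxygen of that ring, C1 bears the dimethoxymethyl group, and C5 and C7 each bear a methyl group on either side of O6.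

B3LYP-D3(BJ)/def2-SVP, gas phase, for energies, geometries and harmonic frequencies alike; in this class two molecules meet at the saddle point, and both barriers count from the separated molecules. Vibrations keep half a quantum each even at absolute zero: the zero-point energy; its change on the way to the saddle point goes into the barrier. The barrier goes from 13.7 kcal/mol in electronic energy to 14.7 kcal/mol with zero-point energy: by +1.0 kcal/mol. Over 239 counted reactions of the class: a median of +1.0 kcal/mol, +0.7 kcal/mol to +1.3 kcal/mol for four in five. A margin of 0.3 kcal/mol around the electronic barrier plus 1.0 kcal/mol took in at least four in five of these reactions: keep it for a further reaction. 13.7 kcal/mol plus 1.0 kcal/mol makes 14.7 kcal/mol; computed: 14.7 kcal/mol; the gap, 0.0 kcal/mol, lies inside the margin. B3LYP-D3(BJ)/def2-SVP puts this step's electronic barrier too low: on the same geometries ωB97M-V/def2-TZVP gives 20.8 kcal/mol.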